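How much does the barrier of this step depend on the kind of calculation, and what do I allow for on a next step of its kind?

Let us begin with the groups around the reacting atoms in the drawing: `C[C@@H:2](c1ccc(F)cc1)[CH2:9][O:7][CH:6]=[O:4]>>C[C:2](c1ccc(F)cc1)=[CH2:9].[O:7]=[CH:6][OH:4]`. C2 carries a methyl group, a phenyl ring that bears fluorine in the para position, one hydrogen, H2, and the methylene carbon C9. C9 carries two hydrogens and the oxygen O7. O7 links C9 to C6, and C6 carries one hydrogen and a double bond to O4. The molecule on the left, `C[C@H:2]([CH2:9][O:7][CH:6]=[O:4])c1ccc(F)cc1`, is therefore a formate ester, and C2 is its stereocentre.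

As drawn, from left to right, this step is an ester pyrolysis (syn elimination of an acid from a carboxylic or carbonic ester).

On the right stand two molecules, the alkene `[CH2:9]=[C:2](C)c1ccc(F)cc1` and formic acid, `[O:7]=[CH:6][OH:4]`. Here is how the named atoms get there. H2 passes from carbon to oxygen: H2-C2 breaks and H2-O4 forms. C9-O7 breaks, and this separates the carbon skeleton from the formate unit. C2-C9 rises to a double bond, which gives the alkene a methylene end at C9, while C2 keeps the methyl group and the fluorinated ring. Within the formate unit, O7-C6 rises to a double bond and C6-O4 drops to a single bond. O4, the carbonyl oxygen of the ester, is thus the hydroxyl oxygen of the acid, and O7, the ester's link to C9, is its carbonyl oxygen. At the saddle point, H2, C2, C9, O7, C6 and O4 form a ring of six atoms.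

Geometries from B3LYP-D3(BJ)/def2-SVP; on them electronic energies in the gas phase, barriers from the reactant at its lowest located minimum. The barrier of this step: 49.1 kcal/mol at B3LYP-D3(BJ)/def2-SVP; 53.7 kcal/mol at ωB97M-V/def2-TZVP; the move, +4.6 kcal/mol. Of its class 95 steps are computed alike: for them that move has a median of +4.6 kcal/mol, and eight of ten lie between +3.4 kcal/mol and +6.2 kcal/mol: this step lies inside that span. In eight of ten or more of these steps the class's median, added to the barrier at B3LYP-D3(BJ)/def2-SVP, gave the barrier at ωB97M-V/def2-TZVP to within 1.6 kcal/mol: on a next step of the class computed alike allow for that much. For this step too the sum came within the allowance: 53.7 kcal/mol, 0.0 kcal/mol from its barrier at ωB97M-V/def2-TZVP; without the median added the miss is 4.6 kcal/mol; this step is itself among the 95 steps counted.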